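`C/[N:9]=[CH:7]\[CH:4]=[CH2:8].[H][H]`

Let us start with what sits on the reacting atoms: a methyl group on N9, one hydrogen each on C7 and C4, two hydrogens on the methylene end C8, and on the other side of the board the bare pair Ha and Hb. We write it out: `C/[N:9]=[CH:7]\[CH:4]=[CH2:8].[H][H]>>C[NH:9]/[CH:7]=[CH:4]\[CH3:8]`. Setting the two sides against each other, we see two bonds form, C8-Hb and N9-Ha, and Ha-Hb breaks. Along the chain, N9-C7 drops to a single bond, C7-C4 rises to a double bond, and C8-C4 drops to a single bond. Counting Hb, Ha, N9, C7, C4 and C8, the reacting atoms form a ring of six at the transition state.

What would one make of this from the structures alone? The forecaster reasoned that the strength of the hydrogen-hydrogen bond would dominate the cost of the climb. It reasoned that the small hydrogen molecule would have to span the chain while stretching. The forecaster argued that both new bonds would form in one event with the old bond breaking in that same event, so the path should run in one stage through a single transition state. That transition state was expected to lie central on the path. The forecaster reasoned that Ha-Hb would have to lengthen before either new bond could be well formed, so N9-Ha would change after Ha-Hb.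

Now to the calculation, walking from the reactant end. What follows is electronic energy at B3LYP-D3(BJ)/def2-SVP in the gas phase wherever nothing else is named, with each barrier counted from the complex of the two partners. By bond order is meant the Wiberg bond order in the IAO basis, by charge the IAO charge. We keep our eyes on C8, N9 and the two hydrogens Hb and Ha: 22% into the stretch of the path in which the bonds change, the electronic energy at B3LYP-D3(BJ)/def2-SVP in the gas phase stands at 30.8 kcal/mol above the complex of the two partners; C8-Hb is 1.93 Å long (bond order 0.10), N9-Ha is 1.78 Å long (0.11), Ha-Hb is 0.78 Å long (0.85).

Where on the path does the transition state lie? The transition state comes at 52% of the stretch of the path in which the bonds change. The blind forecast that the transition state would be central does not hold: judged by how far the bond changes have come, the transition state is early.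

How high is the climb? The calculation gives a barrier in electronic energy above the complex of the two partners at B3LYP-D3(BJ)/def2-SVP in the gas phase that comes to 38.2 kcal/mol. Right beside it stands a barrier in electronic energy above the complex of the two partners at ωB97M-V/def2-TZVP//B3LYP-D3(BJ)/def2-SVP in the gas phase that comes to 42.5 kcal/mol. On that height, the blind forecast of 42.0 kcal/mol for the barrier in electronic energy above the complex of the two partners at B3LYP-D3(BJ)/def2-SVP in the gas phase came out 3.8 kcal/mol too high.

Do the bonds change together or one after the other? Along the path N9-Ha and C8-Hb change together. For the path as a whole, the blind forecast that the path would run in one stage holds: along the path the bonds change in one stage. The forecast that Ha-Hb would change before N9-Ha along the path stays open: the calculation does not settle it.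

Past the saddle point we return to C8, N9, Hb and Ha: 92% into the stretch of the path in which the bonds change, the electronic energy at B3LYP-D3(BJ)/def2-SVP in the gas phase stands at 4.2 kcal/mol above the complex of the two partners; C8-Hb is 1.28 Å long (bond order 0.86), N9-Ha is 1.11 Å long (0.83), Ha-Hb is 1.43 Å long (0.07). At 92% of that stretch the path is not yet at its end: the energy there lies 40.8 kcal/mol above the minimum at the product end of the path. For the two ends we have a -36.6 kcal/mol reaction energy in electronic energy between the minima at the two ends of the path at B3LYP-D3(BJ)/def2-SVP in the gas phase.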